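The cyclopentyl member is drawn as `C[C:4]#[CH:9].C1CCC([S:8][OH:3])C1>>C[C:4](=[CH2:9])[S@:8](C1CCCC1)=[O:3]`, and the 4-(trifluoromethyl)phenyl member as `C[C:4]#[CH:9].FC(F)(F)c1ccc([S:8][OH:3])cc1>>C[C:4](=[CH2:9])[S@:8](c1ccc(C(F)(F)F)cc1)=[O:3]`. The two reactions shown share their class: either one, taken from left to right as drawn, is a syn addition of a sulfenic acid to an alkyne over five centres, giving the vinyl sulfoxide.

Both reactions have propyne on the left-hand side, with a triple bond between C4, which bears the methyl group, and the terminal carbon C9, which bears one hydrogen. Beside it stands a sulfenic acid, in which S8 is bonded to O3 and O3 to H3. The right-hand side of each reaction is one molecule, a vinyl sulfoxide: C4 bears S8, and C9 is a methylene end, with the former H3 as one of its two hydrogens. Two bonds on the right-hand side are absent from the left-hand side, C9-H3 and C4-S8, and O3-H3 is gone. C9-C4 is drawn triple on the left-hand side and double on the right-hand side. The sulfur-oxygen bond is drawn single on the left-hand side and double on the right-hand side.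

The one group that is changed is the group on S8. In the cyclopentyl member it is a saturated ring of five carbons, and in the 4-(trifluoromethyl)phenyl member a benzene ring with a trifluoromethyl group at the position opposite the sulfur. On both sides of each reaction, the ring is bonded directly to S8, an atom whose bonds change. The trifluoromethyl group lies further off, across the ring.

Reaction energies are ranked with their signs, the more negative being the lower, and not ranked at 1.0 kcal/mol or less apart; in the solvent model no structure is relaxed again: reactants and products stand as optimised in the gas phase; the level B3LYP-D3(BJ)/def2-SVP and electronic energy are common to the four reaction energies; either member's reaction energy is a difference between the separate, relaxed molecules of the two sides: right-hand side less left-hand side. The cyclopentyl member has a reaction energy of -27.5 kcal/mol in the gas phase, the 4-(trifluoromethyl)phenyl member one of -23.8 kcal/mol; the difference comes to 3.7 kcal/mol, and the lower value belongs to the cyclopentyl member. The reaction energies in a conductor-like polarizable continuum model of acetonitrile are -26.6 kcal/mol (the cyclopentyl member) and -21.9 kcal/mol (the 4-(trifluoromethyl)phenyl member): a difference of 4.7 kcal/mol, and the cyclopentyl member lies lower. The 4-(trifluoromethyl)phenyl member's reaction energy less the cyclopentyl member's equals the energy of an exchange on paper, in which the 4-(trifluoromethyl)phenyl member's reaction runs forwards and the cyclopentyl member's backwards. From the gas phase to the conductor-like model of acetonitrile, +0.9 kcal/mol is the shift of the cyclopentyl member's reaction energy and +1.9 kcal/mol that of the 4-(trifluoromethyl)phenyl member's: the difference goes from +3.7 kcal/mol to +4.7 kcal/mol, a change of 1.0 kcal/mol. Within the class (217 counted pairs from 172 reactions), one reaction energy shifts by 0.7 kcal/mol and a pair's difference by 0.5 kcal/mol (median sizes); in eight pairs out of ten the difference changes by 0.9 kcal/mol at most; of 144 pairs with a lower member in the gas phase, that member is still the lower in the conductor-like model of acetonitrile in 133, the other one in none, and the call is too close in 11; this pair was itself counted. On a further pair from this class, take the difference in the conductor-like model of acetonitrile to be its value in the gas phase: within 0.9 kcal/mol of that value eight times out of ten; the ranking is kept in 133 of 144 ranked pairs; the 0.5 kcal/mol of a difference compares with 0.7 kcal/mol for a reaction energy on its own: larger, though not double; the 0.9 kcal/mol reflects how the differences scatter, not how accurate the continuum model is. Carried over unchanged, this pair's difference would be off by 1.0 kcal/mol, outside the 0.9 kcal/mol allowed; in the gas phase as in the conductor-like model of acetonitrile, the lower reaction energy belongs to the cyclopentyl member.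

How often such an estimate holds was counted on some computed cases of the class; for further cases it may hold less often.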